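Take the step as drawn: `Fc1c(F)c(F)c([C:1](=[O:8])[N-:6][N+:4]#[C:7]c2ccccc2)c(F)c1F>>Fc1c(F)c(F)c(-[c:1]2[o:8][c:7](-c3ccccc3)[n:4][n:6]2)c(F)c1F`. Start with the groups. A pentafluorophenyl group sits on the carbonyl carbon C1, and a plain phenyl group sits on C7. O8 is the carbonyl oxygen on C1. Two nitrogens link the two carbons: N6, with the formal negative charge, is bonded to C1, and N4, with the formal positive charge, is triple-bonded to C7.

As drawn, from left to right, this step is a ring closure of an N-acyl nitrile imine to a 1,3,4-oxadiazole.

What has to change? One new bond forms, C7-O8, and it closes a five-membered ring of C1, O8, C7, N4 and N6. In the drawn product, C1-O8 drops to a single bond, N6-C1 rises to a double bond and C7-N4 drops to a double bond. That leaves you with some open questions. How far apart are C7 and O8 at the saddle point? How much have the other bonds changed there? Which of the two closing atoms changes its charge? And how high is the climb?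

Take the distance. The optimised saddle point has C7-O8 at 2.30 Å at the transition state, and the ring at the end of the step has C7-O8 at 1.36 Å at the product end of the path. Now for the bonding. The bond orders are of Wiberg's kind, in the IAO basis and the charges are IAO charges, at B3LYP-D3(BJ)/def2-SVP. For the new bond you find a C7-O8 bond order of 0.21 at the transition state, and C7-O8 has covered 16% of the way to its product bond order. What about the three bonds around it? Here the calculation has an N6-C1 bond order of 1.25, a C7-N4 bond order of 2.22 and a C1-O8 bond order of 1.60. Where does that place the saddle point? This is an early transition state.

Now the charges on the closing atoms. You begin with C7 with a charge of 0.12 e at the reactant end of the path and O8 with a charge of -0.46 e. The saddle point then has C7 with a charge of 0.21 e at the transition state and O8 with a charge of -0.46 e.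

Is there an intermediate on the way? The path has a single stage.

So how high is the climb? For the energies, what follows is enthalpy at ωB97M-V/def2-TZVP on geometries from B3LYP-D3(BJ)/def2-SVP in the gas phase wherever nothing else is named, with each barrier counted from the reactant at its lowest located minimum. The calculation gives a 4.6 kcal/mol barrier in enthalpy above the reactant at its lowest located minimum at ωB97M-V/def2-TZVP//B3LYP-D3(BJ)/def2-SVP in the gas phase. And where does the step end? It ends at a -38.1 kcal/mol reaction energy in enthalpy between the separate, relaxed molecules of the two sides at ωB97M-V/def2-TZVP//B3LYP-D3(BJ)/def2-SVP in the gas phase.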